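`CO[C:7]#[CH:3].N#CCO[BH:9]OCC#N`

Notes to self, starting with what hangs on the reacting atoms. C7 carries a methoxy group through its oxygen, C3 carries one hydrogen, and these two carbons share a triple bond. B9 carries H9 and two oxygens, and each oxygen leads on through a methylene to a cyano group. The reaction as drawn: `CO[C:7]#[CH:3].N#CCO[BH:9]OCC#N>>CO/[CH:7]=[CH:3]/[B:9](OCC#N)OCC#N`. The step drawn here, read from left to right, is a hydroboration of an alkyne by a free monomeric borane, boron and hydrogen adding to one side over four centres.

The left side has two molecules, the alkyne with its methoxy group and the borane with its two cyanomethoxy groups. The right side has one molecule, an alkene with boron on one carbon and the methoxy group on the other. Two bonds are new on the product side: C3-B9 and C7-H9. One bond is gone, B9-H9, and H9 passes from B9 to C7. C3-C7, triple in the alkyne, is drawn double in the product. In the product, C3 bears B9 and its own hydrogen, while C7 bears the methoxy oxygen and the former H9. B9 has C3 where it had H9. The double bond is drawn with the methoxy oxygen and B9 trans, which puts H9 and B9 on the same side.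

Both levels are run on one set of geometries, from B3LYP-D3(BJ)/def2-SVP; each reaction energy is taken between the separate, relaxed molecules of the two sides; all energies are electronic energies in the gas phase. From B3LYP/def2-SVP to B3LYP-D3(BJ)/def2-SVP this step's reaction energy goes from -62.9 kcal/mol to -68.3 kcal/mol: a shift of -5.4 kcal/mol. Among the 104 steps counted for this class, the shift has a median of -5.3 kcal/mol, eight of ten from -8.0 kcal/mol to -4.2 kcal/mol; among those counted, this step lies inside that span. With a further step of this class in hand, take 5.3 kcal/mol off the value at B3LYP/def2-SVP, and the result estimates its reaction energy at B3LYP-D3(BJ)/def2-SVP; the margin is 2.7 kcal/mol, as far as that span reaches from the median; it is the shift's spread that the margin measures: how near either level comes to the true value is another matter. On this step: -62.9 kcal/mol less 5.3 kcal/mol gives -68.2 kcal/mol, where B3LYP-D3(BJ)/def2-SVP gives -68.3 kcal/mol; 0.1 kcal/mol apart, inside the margin.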